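Two bonds have to be made in `F/[CH:1]=[CH:2]/[CH:6]=[CH2:7].C[Si](C)(C)C[CH:3]=[O:5]>>C[Si](C)(C)C[C@@H:3]1[CH2:7][CH:6]=[CH:2][C@H:1](F)[O:5]1`: C7-C3 and C1-O5. Nothing comes apart entirely, so let us go through the bonds that stay. C7-C6 drops to a single bond, C2-C1 drops to a single bond, C3-O5 drops to a single bond, and C6-C2 rises to a double bond. Now let us read the atoms on the board. C7 is the methylene end of the chain of four carbons, and C1, at its other end, carries the fluorine. C3 carries the trimethylsilylmethyl group, and O5 is the oxygen on C3. C3 ends up joined to C7 and O5 to C1, so a ring of six atoms closes in the product, and C1 and C3 each become a stereocentre.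

The step drawn here, read from left to right, is a hetero-Diels-Alder reaction of a diene with a heterodienophile.

At the saddle point of this step the reacting atoms form a ring of six atoms, and the shape is endo. The saddle point and the minima on both sides were optimised at B3LYP-D3(BJ)/def2-SVP, and each of the other levels we take up today is a single point on those geometries. What we want to know is plain enough. How high does the saddle point stand above the two separated molecules? How far does that figure differ from level to level? And what separates the two sides of the step?

For our board, unless something else is named, barriers are counted from the separated molecules and given in electronic energy, in the gas phase, at B3LYP-D3(BJ)/def2-SVP. The calculation finds an 18.7 kcal/mol barrier in electronic energy above the separated molecules at B3LYP-D3(BJ)/def2-SVP in the gas phase. For the whole step we write down a reaction energy that comes to -31.4 kcal/mol in electronic energy between the separate, relaxed molecules of the two sides at B3LYP-D3(BJ)/def2-SVP in the gas phase.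

Let us take the other levels one name at a time. What does the saddle point cost under the first name? We note a 27.0 kcal/mol barrier in electronic energy above the separated molecules at B3LYP/def2-SVP//B3LYP-D3(BJ)/def2-SVP in the gas phase. Beside it goes a reaction energy that comes to -23.7 kcal/mol in electronic energy between the separate, relaxed molecules of the two sides at B3LYP/def2-SVP//B3LYP-D3(BJ)/def2-SVP in the gas phase. Going from B3LYP-D3(BJ)/def2-SVP to B3LYP/def2-SVP//B3LYP-D3(BJ)/def2-SVP, in electronic energy in the gas phase, raises the barrier, counted from the separated molecules, by 8.3 kcal/mol.

Now the next name. What stands on the board now? For the saddle point we have a 24.4 kcal/mol barrier in electronic energy above the separated molecules at M06-2X/def2-TZVP//B3LYP-D3(BJ)/def2-SVP in the gas phase. The whole step carries a reaction energy that comes to -30.8 kcal/mol in electronic energy between the separate, relaxed molecules of the two sides at M06-2X/def2-TZVP//B3LYP-D3(BJ)/def2-SVP in the gas phase. Going from B3LYP-D3(BJ)/def2-SVP to M06-2X/def2-TZVP//B3LYP-D3(BJ)/def2-SVP, in electronic energy in the gas phase, raises the barrier, counted from the separated molecules, by 5.7 kcal/mol.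

One name is left. How high is the saddle point once we take this name? We write down a 25.6 kcal/mol barrier in electronic energy above the separated molecules at ωB97X-D/6-311+G(d,p)//B3LYP-D3(BJ)/def2-SVP in the gas phase. The two sides of the step are separated by a reaction energy that comes to -30.2 kcal/mol in electronic energy between the separate, relaxed molecules of the two sides at ωB97X-D/6-311+G(d,p)//B3LYP-D3(BJ)/def2-SVP in the gas phase. Going from B3LYP-D3(BJ)/def2-SVP to ωB97X-D/6-311+G(d,p)//B3LYP-D3(BJ)/def2-SVP, in electronic energy in the gas phase, raises the barrier, counted from the separated molecules, by 6.9 kcal/mol.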